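`C[C:8](=[CH2:5])[O:6][CH2:9]/[CH:7]=[CH:2]/Cl>>C[C:8]([CH2:5][C@H:2](Cl)[CH:7]=[CH2:9])=[O:6]`

`CC/[CH:2]=[CH:7]/[CH2:9][O:6][C:8](C)=[CH2:5]>>CC[C@@H:2]([CH2:5][C:8](C)=[O:6])[CH:7]=[CH2:9]`

Read from left to right, both reactions drawn here are of one class: each is a Claisen-type [3,3]-sigmatropic rearrangement of an allyl vinyl or allyl aryl ether, sulfide or amine.

The single change between the two structures is on C2: the chloro member has a chlorine atom there, the ethyl member an ethyl group. The rest of the drawing is shared. Each reactant is an open-chain allyl vinyl ether. O6 links C8 to C9; C8 carries a methyl group and is double-bonded to the methylene end C5, while C9 leads through C7 to the double bond between C7 and C2. Both reactions: C5-C2 forms, O6-C9 breaks. C8-O6 rises to a double bond, C9-C7 rises to a double bond, C5-C8 drops to a single bond, C7-C2 drops to a single bond. Note for later: the varied group sits directly on a reacting atom, one that gains a bond. Both products are methyl ketones with a terminal vinyl unit, C7 and C9, on C2, and C2 keeps the varied group.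

No structure is optimised anew for either level: the geometries are those of B3LYP-D3(BJ)/def2-SVP; all barriers here are electronic energies in the gas phase; a barrier means, for both members, the height above the reactant at its lowest located minimum; gaps of 1.0 kcal/mol or less are left uncalled.

For the chloro member the barrier at B3LYP/def2-SVP is 32.5 kcal/mol, for the ethyl member it is 31.2 kcal/mol: the two lie 1.3 kcal/mol apart, and the ethyl member has the lower barrier.

At B3LYP-D3(BJ)/def2-SVP the barrier is 28.5 kcal/mol for the chloro member and 27.0 kcal/mol for the ethyl member; between the two lies a gap of 1.5 kcal/mol, the ethyl member being the lower.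

The change from B3LYP/def2-SVP to B3LYP-D3(BJ)/def2-SVP moves the chloro member's barrier by -4.0 kcal/mol and the ethyl member's by -4.2 kcal/mol; taken as the ethyl member's barrier less the chloro member's, the gap is -1.3 kcal/mol at B3LYP/def2-SVP and -1.5 kcal/mol at B3LYP-D3(BJ)/def2-SVP, a move of 0.2 kcal/mol.

Among 1,500 counted pairs that 1,538 reactions of the class form, the sizes of the moves have these medians: 3.3 kcal/mol for a barrier, 0.5 kcal/mol for a gap; for eight of ten gaps the move is 1.0 kcal/mol or less; where the gap is called at B3LYP/def2-SVP, in 877 pairs, the order holds at B3LYP-D3(BJ)/def2-SVP in 732, turns in none and is too close to call in 145; the count takes in this pair too.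

If a further pair of this class is in question, what the gap is at B3LYP/def2-SVP serves as the estimate at B3LYP-D3(BJ)/def2-SVP, and eight of ten stay within 1.0 kcal/mol of that; against a gap's 0.5 kcal/mol, a barrier's own median move is 3.3 kcal/mol: twice as much or more; what is counted is what the change of level does to a pair's gap, not the error of either level.

Worked on this pair: a move of 0.2 kcal/mol, within the allowance of 1.0 kcal/mol; the order of the two holds, with the ethyl member the lower at B3LYP/def2-SVP as at B3LYP-D3(BJ)/def2-SVP.

How often such an estimate holds was counted on some computed cases of the class; for further cases it may hold less often.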